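Two bonds have to be made in `C=C[C:5]#[N+:3][O-:2].N#CC[N:9]=[CH2:6]>>C=C[C:5]1=[N:3][O:2][CH2:6][N:9]1CC#N`: C5-N9 and O2-C6.

As drawn, from left to right, this step is a 1,3-dipolar cycloaddition of a nitrile oxide to an imine.

The molecule on the left, `C=C[C:5]#[N+:3][O-:2]`, has a vinyl group on C5, a triple bond from C5 to N3, and N3 joined to O2. As drawn, N3 carries a positive charge and O2 a negative one. Its partner, `[CH2:6]=[N:9]CC#N`, has a methylene end, C6, double-bonded to N9, and N9 bears a cyanomethyl group. The three-atom stretch C5, N3, O2 of the one molecule meets the two-atom stretch N9, C6 of the other. C5, the carbon with the vinyl group, takes N9 as its new neighbour, and O2, the charged oxygen, takes the methylene carbon C6.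

No bond on the drawing has to break outright. C5-N3 drops to a double bond, and N9-C6 drops to a single bond. N3-O2 is drawn single on both sides. The vinyl group and the cyanomethyl group are drawn unchanged on both sides of the arrow. At the saddle point the reacting atoms form a ring of five atoms.

The product, `C=C[C:5]1=[N:3][O:2][CH2:6][N:9]1CC#N`, has a new five-membered ring of one oxygen, two nitrogens and two carbons, and it is uncharged as drawn. C5 now bears the vinyl group, N9 bears the cyanomethyl group, and C6 is a ring methylene between O2 and N9.

Gas phase, electronic energies, barriers from the separated molecules; the geometries come from B3LYP-D3(BJ)/def2-SVP. 6.7 kcal/mol at B3LYP-D3(BJ)/def2-SVP, 10.0 kcal/mol at B3LYP-D3(BJ)/def2-TZVP: this step's barrier moves by +3.3 kcal/mol between the two. That move has a median of +3.1 kcal/mol in its class (57 steps computed alike) and runs from +2.1 kcal/mol to +4.2 kcal/mol in eight of ten: this step lies inside that span. What to allow for on a next step of this class computed alike: 1.1 kcal/mol around the barrier at B3LYP-D3(BJ)/def2-SVP with the class's median added, as in eight of ten or more of these steps. For this step too the sum came within the allowance: 9.8 kcal/mol, 0.2 kcal/mol from its barrier at B3LYP-D3(BJ)/def2-TZVP; without the median added the miss is 3.3 kcal/mol; this step is one of the 57 steps counted.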